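At the reactant end of the path the molecule carries a three-membered ring. As a synthetic chemist I begin with the drawing, and here is the step: `CC[O:3][C@@:5]1(COC(=O)OC)[N:7]=[N:9]1>>CC[O:3][C:5]COC(=O)OC.[N:7]#[N:9]`. The ring is made of C5, N7 and N9. N7 and N9 are joined by a double bond, and each of them is tied to C5 by a single bond. C5 bears no hydrogen: its other two bonds go to O3 of the ethoxy group and to a methylene carbon, and that methylene carbon leads through an oxygen to a methyl carbonate group. On the right of the arrow N7 and N9 stand apart as dinitrogen, with a triple bond drawn between them. C5 is drawn there with two bonds, one to O3 and one to the methylene carbon. The ethyl group on O3 and the carbonate group look the same on both sides of the arrow.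

The step drawn here, read from left to right, is a loss of dinitrogen from a diazirine to a carbene.

Two bonds break as drawn, C5-N7 and C5-N9, and those are the two I watch along the path. What I want to know is how high the top of the climb stands, where on the path it lies, and how the two ring bonds look on either side of it.

The ground rules come first: unless something else is named, barriers are counted from the minimum at the reactant end of the path and given in electronic energy, in the gas phase, at B3LYP-D3(BJ)/def2-SVP. For the bonds, bond orders are Wiberg bond orders in the IAO basis and charges are IAO charges.

Start with C5-N7 and C5-N9 on the way up. Once 25% of the stretch of the path in which the bonds change lies behind, the electronic energy at B3LYP-D3(BJ)/def2-SVP in the gas phase has come to 23.5 kcal/mol above the minimum at the reactant end of the path; C5-N7 measures 1.66 Å (bond order 0.74), C5-N9 measures 1.92 Å (0.58).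

Where does the transition state lie? The transition state lies at 32% of the stretch of the path in which the bonds change.

How high does it stand? The calculation gives a barrier of 24.2 kcal/mol at B3LYP-D3(BJ)/def2-SVP in the gas phase, in electronic energy, above the minimum at the reactant end of the path. Next to it stands a barrier of 26.2 kcal/mol at ωB97M-V/def2-TZVP//B3LYP-D3(BJ)/def2-SVP in the gas phase, in electronic energy, above the minimum at the reactant end of the path.

Is the transition state early or late? Early or late is judged here by the bond orders: on average the two breaking bonds have come 39% of their way at the transition state (early under 40%, late over 60%), which makes it early; the place on the way, in per cent of the stretch, is a second measure.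

Along the path the bonds change in one stage.

Now back to C5-N7 and C5-N9, on the descent from the top. Once 98% of the stretch of the path in which the bonds change lies behind, the electronic energy at B3LYP-D3(BJ)/def2-SVP in the gas phase has come to 5.0 kcal/mol above the minimum at the reactant end of the path; C5-N7 measures 2.53 Å (bond order 0.06), C5-N9 measures 2.74 Å (0.04).

At 98% of that stretch the path is not yet at its end: the energy there lies 5.1 kcal/mol above the minimum at the product end of the path. For the whole step the calculation gives a -0.1 kcal/mol reaction energy at B3LYP-D3(BJ)/def2-SVP in the gas phase, in electronic energy, between the minima at the two ends of the path.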